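Take the ring of the reacting atoms in `CC(=O)/[CH:7]=[CH:4]/[CH:1]=[CH2:5].c1coc(C[CH:3]=[O:2])n1>>CC(=O)[C@H:7]1[CH:4]=[CH:1][CH2:5][O:2][C@H:3]1Cc1ncco1`: at the saddle point it has six atoms, C7, C4, C1, C5, O2 and C3. The step drawn here, read from left to right, is a hetero-Diels-Alder reaction of a diene with a heterodienophile. What can be read off the drawing, with no energy yet in hand? C7-C3 and C5-O2 are the new bonds. C3-O2 drops to a single bond, C7-C4 and C1-C5 drop to single bonds, and C4-C1 rises to a double bond. The carbonyl group on C7 and the five-membered ring in the side chain on C3 stay as drawn.

A sceptic asks next where the saddle point comes from. It is an endo structure, with the carbonyl group on C7 s-trans to the reacting double bond beside it, and it was optimised at B3LYP-D3(BJ)/def2-SVP, as were the minima on both sides. Every other level here is a single point on those geometries. What does each of those levels do to the barrier, and what barrier does each then give? Both questions stay open until the numbers are in. The level is B3LYP-D3(BJ)/def2-SVP in the gas phase, the energies are given in electronic energy and a barrier is counted from the separated molecules, unless something else is named.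

Begin with the shifts. The first level to ask about puts one basis set in place of another. Set against B3LYP-D3(BJ)/def2-SVP, B3LYP-D3(BJ)/6-31G(d)//B3LYP-D3(BJ)/def2-SVP moves the barrier, counted from the separated molecules, by 0.5 kcal/mol: the two values count as about the same; both barriers are in electronic energy in the gas phase. The next level has another functional on that basis set. Set against B3LYP-D3(BJ)/def2-SVP, M06-2X/6-31G(d)//B3LYP-D3(BJ)/def2-SVP moves the barrier, counted from the separated molecules, by 0.9 kcal/mol: the two values count as about the same; both barriers are in electronic energy in the gas phase. What happens when that functional stays and the basis set changes again? Set against B3LYP-D3(BJ)/def2-SVP, M06-2X/def2-TZVP//B3LYP-D3(BJ)/def2-SVP raises the barrier, counted from the separated molecules, by 4.5 kcal/mol; both barriers are in electronic energy in the gas phase. The last level has a third functional on the basis set just reached. Set against B3LYP-D3(BJ)/def2-SVP, ωB97M-V/def2-TZVP//B3LYP-D3(BJ)/def2-SVP raises the barrier, counted from the separated molecules, by 5.1 kcal/mol; both barriers are in electronic energy in the gas phase.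

Shifts alone leave the reader without the barriers themselves, so these come now, in the same order. The calculation gives a barrier of 16.9 kcal/mol in electronic energy above the separated molecules at B3LYP-D3(BJ)/def2-SVP in the gas phase. Next stands a barrier of 16.4 kcal/mol in electronic energy above the separated molecules at B3LYP-D3(BJ)/6-31G(d)//B3LYP-D3(BJ)/def2-SVP in the gas phase. The third entry is a barrier of 17.8 kcal/mol in electronic energy above the separated molecules at M06-2X/6-31G(d)//B3LYP-D3(BJ)/def2-SVP in the gas phase. After that comes a barrier of 21.4 kcal/mol in electronic energy above the separated molecules at M06-2X/def2-TZVP//B3LYP-D3(BJ)/def2-SVP in the gas phase. The series closes with a barrier of 22.0 kcal/mol in electronic energy above the separated molecules at ωB97M-V/def2-TZVP//B3LYP-D3(BJ)/def2-SVP in the gas phase.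

One question remains. How do the two ends of the step compare, with `C=C/C=C/C(C)=O` and `O=CCc1ncco1` on one side and `CC(=O)[C@H]1C=CCO[C@H]1Cc1ncco1` on the other? The step carries a -24.3 kcal/mol reaction energy in electronic energy between the separate, relaxed molecules of the two sides at B3LYP-D3(BJ)/def2-SVP in the gas phase. Next stands a -23.6 kcal/mol reaction energy in electronic energy between the separate, relaxed molecules of the two sides at B3LYP-D3(BJ)/6-31G(d)//B3LYP-D3(BJ)/def2-SVP in the gas phase. The third entry is a -31.1 kcal/mol reaction energy in electronic energy between the separate, relaxed molecules of the two sides at M06-2X/6-31G(d)//B3LYP-D3(BJ)/def2-SVP in the gas phase. After that comes a -26.1 kcal/mol reaction energy in electronic energy between the separate, relaxed molecules of the two sides at M06-2X/def2-TZVP//B3LYP-D3(BJ)/def2-SVP in the gas phase. The series closes with a -26.0 kcal/mol reaction energy in electronic energy between the separate, relaxed molecules of the two sides at ωB97M-V/def2-TZVP//B3LYP-D3(BJ)/def2-SVP in the gas phase.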